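Which bonds change in the step `Cc1cccc([C:7](C)=[O+:8][BH-:4](C)C)c1>>Cc1cccc([C@@H:7](C)[O:8][B:4](C)C)c1`, and how high is its barrier?

C7 carries a methyl group and an aryl ring, and that ring bears a second methyl group meta to C7. The remaining neighbour of C7 is O8, joined to it by a double bond as drawn. O8 is also bonded to B4, which carries two methyl groups and H4. O8 bears a formal positive charge and B4 a formal negative charge, and these two charges are the only ones in the reactant.

Read along the reacting atoms, the reactant is a chain: H4 on B4, B4 on O8, O8 on C7. In the product H4 stands on C7, at the other end of that chain, so H4 has to pass from B4 to C7 with O8 lying between them. One molecule goes in and one comes out, and no atom is lost or gained.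

The two ends of the chain then look different. C7 goes from three neighbours to four: H4, O8, the methyl group and the aryl ring. These four groups are all different, and the product is drawn with one defined configuration at C7. B4 goes from four neighbours to three: O8 and its two methyl groups. The product carries no formal charge on any atom. The aryl ring and the methyl groups stand unchanged on both sides of the arrow. That settles the bonds as drawn, and the height of the barrier comes next.

Energies are electronic, at B3LYP-D3(BJ)/def2-SVP; the barrier is counted from the minimum at the reactant end of the path; each number in a solvent rests on single points at the gas-phase geometries and is set against the gas phase; 0.5 kcal/mol or less counts as about the same.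

For this step, the calculation finds a barrier of 13.2 kcal/mol in the gas phase.

For acetonitrile, the conductor-like model raises the barrier by 2.0 kcal/mol; SMD raises it by 2.8 kcal/mol.

For toluene, the conductor-like model raises the barrier by 1.1 kcal/mol; SMD raises it by 1.6 kcal/mol.

Of the two solvents in the conductor-like model, acetonitrile gives the higher barrier, by 0.9 kcal/mol.

By charge is meant the IAO charge.

The named atoms are H4, the hydrogen drawn on boron, then B4, O8 and C7, the carbon with the methyl group and the aryl ring; at them H4-C7 forms, B4-H4 breaks, C7-O8 drops to a single bond, and B4-O8 is drawn single on both sides.

The named atoms bear 0.21 e more charge, whatever its sign, at the transition state than at the reactant end of the path.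

In every 100 steps computed alike whose named atoms bear over 0.10 e more charge, signs aside, at the transition state, acetonitrile in the conductor-like model lowers the barrier in 62, raises it in 17 and leaves it about the same in 21: this step belongs to the 17 with the higher barrier; in SMD acetonitrile raises this step's barrier.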